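`C[c:10]1[n:6][n:2][cH:11][n:4][n:1]1.COB(OC)[C:7]#[CH:9]>>COB(OC)[C:7]1=[CH:9][C@:10]2(C)[N:6]=[N:2][C@H:11]1[N:4]=[N:1]2`

`C[c:10]1[n:6][n:2][cH:11][n:4][n:1]1.[CH:9]#[CH:7]>>C[C@@:10]12[N:6]=[N:2][C@@H:11]([N:4]=[N:1]1)[CH:7]=[CH:9]2`

Each of the two reactions drawn here, read from left to right, is a Diels-Alder reaction of an azine with an alkyne.

Both members start from the same azine, a tetrazine: a six-membered ring of four nitrogen atoms and two carbon atoms. Read around the ring, its atoms are C10, N6, N2, C11, N4 and N1; C10 carries a methyl group and C11 a hydrogen atom. The partner in each member is an alkyne with the triple bond C9-C7, and C9 carries a hydrogen atom. In both members C10-C9 and C11-C7 form, and no bond breaks as drawn. The one group that is changed stands on C7: the dimethoxyboryl member has a boron atom bonded directly to C7, with two methoxy groups on that boron, and the hydrogen member has a hydrogen atom there. The changed group therefore sits on a reacting atom, one that gains the new bond C11-C7. Each product is a bicycle whose bridgeheads, C10 and C11, are joined by three two-atom bridges. In these bridges, C9-C7, N6-N2 and N1-N4 are all drawn as double bonds, while C10-N1, C10-N6, N2-C11 and N4-C11 are drawn as single bonds. The group on C7 stays on that atom, next to bridgehead C11.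

Every barrier below is an electronic energy at B3LYP-D3(BJ)/def2-SVP; each structure is the one optimised in the gas phase, with the solvent model added by a single-point calculation; two barriers that lie 1.0 kcal/mol or less apart count as too close to call; both members' barriers are counted from the separated molecules. The dimethoxyboryl member's barrier stands at 11.1 kcal/mol and the hydrogen member's at 14.2 kcal/mol in the gas phase, a gap of 3.1 kcal/mol with the dimethoxyboryl member as the lower. In a conductor-like polarizable continuum model of acetonitrile the calculation gives 12.4 kcal/mol for the dimethoxyboryl member and 14.0 kcal/mol for the hydrogen member; the gap is 1.6 kcal/mol, and the lower barrier is the dimethoxyboryl member's. The dimethoxyboryl member's barrier moves by +1.3 kcal/mol from the gas phase to the conductor-like model of acetonitrile, the hydrogen member's by -0.2 kcal/mol; with its sign, as the hydrogen member's barrier less the dimethoxyboryl member's, the gap reads +3.1 kcal/mol and then +1.6 kcal/mol: a move of 1.5 kcal/mol. Across 100 counted pairs of 84 reactions in this class, the same change of medium moves a barrier by 0.3 kcal/mol in the median and a pair's gap by 0.4 kcal/mol, sizes without sign; eight of ten gaps move by 0.9 kcal/mol or less; where the gap is called in the gas phase, in 46 pairs, the order holds in the conductor-like model of acetonitrile in 33, turns in 1 and is too close to call in 12; this pair is one of those counted. When a further pair of the class is taken up, the gap in the conductor-like model of acetonitrile is estimated as the gap in the gas phase, plus or minus 0.9 kcal/mol in eight cases of ten; the barriers themselves move no further in this class: 0.3 kcal/mol in the median against 0.4 kcal/mol; these numbers leave aside how near the continuum model comes to the truth. The gap of this pair moves by 1.5 kcal/mol, which lies beyond the 0.9 kcal/mol that covers eight cases of ten; and the order stands: the lower barrier is the dimethoxyboryl member's in the gas phase and in the conductor-like model of acetonitrile.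

How often such an estimate holds was counted on some computed cases of the class; for further cases it may hold less often.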